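`C/C([N:6]=O)=[C:5](\N)[CH:9](C)C`

Two bonds carry this step: C9-N6 forms and C9-C5 breaks. In the reactant `C/C([N:6]=O)=[C:5](\N)[CH:9](C)C`, C9 is the central carbon of an isopropyl group and is attached to C5, the alkene carbon that also bears the amino group. The neighbouring alkene carbon holds a methyl group and the nitroso nitrogen N6. C9 and N6 are thus separated by the two alkene carbons, and the isopropyl group has to pass from one end of this short chain to the other. In the product `CC([N:6]([O-])[CH:9](C)C)=[C:5]=[NH2+]`, N6 holds the isopropyl group and an oxygen, now singly bonded and drawn with a negative charge. C5 keeps only two neighbours, the former alkene carbon and the nitrogen of the amino group, and it is drawn with a double bond to each of them. The positive charge is drawn on that nitrogen. A neutral molecule with no formal charges is thereby turned into an isomer with two of them. The whole change reads `C/C([N:6]=O)=[C:5](\N)[CH:9](C)C>>CC([N:6]([O-])[CH:9](C)C)=[C:5]=[NH2+]`.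

The saddle point and the minima on both sides of it were optimised at B3LYP-D3(BJ)/def2-SVP in the gas phase; every other level enters as a single point on those geometries. How high is the barrier of this migration, and how does the number differ from level to level? What does the dispersion term contribute? The convention comes before any energy: barriers are counted from the minimum at the reactant end of the path; unless something else is named they are given in electronic energy, in the gas phase, at B3LYP-D3(BJ)/def2-SVP.

As to the barriers, on the geometries optimised at B3LYP-D3(BJ)/def2-SVP, the saddle point's and those of the minima on both sides, the barrier in electronic energy above the minimum at the reactant end of the path in the gas phase comes to 73.7 kcal/mol at B3LYP-D3(BJ)/def2-SVP, 73.2 kcal/mol at B3LYP/def2-SVP, 82.1 kcal/mol at M06-2X/def2-TZVP and 81.0 kcal/mol at ωB97M-V/def2-TZVP.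

The reaction energies are taken in the same order of levels. For the geometry's own level the calculation finds a reaction energy in electronic energy between the minima at the two ends of the path at B3LYP-D3(BJ)/def2-SVP in the gas phase that comes to 27.5 kcal/mol. With the dispersion term left out there is a reaction energy in electronic energy between the minima at the two ends of the path at B3LYP/def2-SVP//B3LYP-D3(BJ)/def2-SVP in the gas phase that comes to 26.4 kcal/mol. The third level yields a reaction energy in electronic energy between the minima at the two ends of the path at M06-2X/def2-TZVP//B3LYP-D3(BJ)/def2-SVP in the gas phase that comes to 28.9 kcal/mol. The fourth level has a reaction energy in electronic energy between the minima at the two ends of the path at ωB97M-V/def2-TZVP//B3LYP-D3(BJ)/def2-SVP in the gas phase that comes to 28.8 kcal/mol.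

The shifts against the geometry's own level remain. For the dispersion term, at B3LYP-D3(BJ)/def2-SVP, in electronic energy, the D3(BJ) dispersion term moves the barrier, counted from the minimum at the reactant end of the path, by 0.5 kcal/mol, which counts as about the same. For the next level in the order, in electronic energy in the gas phase, the change from B3LYP-D3(BJ)/def2-SVP to M06-2X/def2-TZVP//B3LYP-D3(BJ)/def2-SVP raises the barrier, counted from the minimum at the reactant end of the path, by 8.4 kcal/mol. For the remaining one, in electronic energy in the gas phase, the change from B3LYP-D3(BJ)/def2-SVP to ωB97M-V/def2-TZVP//B3LYP-D3(BJ)/def2-SVP raises the barrier, counted from the minimum at the reactant end of the path, by 7.3 kcal/mol.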